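`CC[S@@:1]([CH2:5][CH:8]=[CH2:9])=[O:6]>>CC[S:1][O:6][CH2:9][CH:8]=[CH2:5]`

`CC(C)(C)[S@:1]([CH2:5][CH:8]=[CH2:9])=[O:6]>>CC(C)(C)[S:1][O:6][CH2:9][CH:8]=[CH2:5]`

The two reactions drawn here belong to one class: read from left to right, each is a [2,3]-sigmatropic rearrangement of an allylic sulfoxide or selenoxide (the Mislow-Evans type).

The two structures differ at one place: the ethyl member carries an ethyl group on S1, and the tert-butyl member carries a tert-butyl group on that atom. Each reactant is an allylic sulfoxide, in which S1 bears the oxygen O6 through a drawn double bond and is joined to the allyl chain through its methylene carbon C5; the chain runs on through C8 to C9, with a double bond between those two atoms. In both reactions the C9-O6 bond forms and the C5-S1 bond breaks. C8-C5 rises to a double bond, C9-C8 drops to a single bond, and S1-O6 drops to a single bond. The reacting atoms S1, O6, C9, C8 and C5 form a ring of five atoms at the transition state. The varied group thus sits directly on S1, an atom that loses a bond. In each product O6 bridges S1 and C9, and C5 is the methylene end of the allyl unit.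

All barriers here are electronic energies in the gas phase; the zero of both barriers is the reactant at its lowest located minimum; at 1.0 kcal/mol or less a gap counts as too close to call; one set of geometries, from B3LYP-D3(BJ)/def2-SVP, serves both levels. The barriers at B3LYP/def2-SVP are 14.4 kcal/mol for the ethyl member and 15.7 kcal/mol for the tert-butyl member, a gap of 1.3 kcal/mol with the ethyl member as the lower. At B3LYP-D3(BJ)/def2-SVP, the ethyl member has a barrier of 13.6 kcal/mol and the tert-butyl member one of 14.2 kcal/mol; at 0.6 kcal/mol apart the two are too close to call. The barriers move by -0.8 kcal/mol for the ethyl member and by -1.5 kcal/mol for the tert-butyl member between B3LYP/def2-SVP and B3LYP-D3(BJ)/def2-SVP: the gap (the tert-butyl member's barrier less the ethyl member's) goes from +1.3 kcal/mol to +0.6 kcal/mol and so moves by 0.7 kcal/mol. For the 156 pairs counted in this class, which 125 reactions make up, the median size of a barrier's move is 0.9 kcal/mol, that of a gap's move 0.5 kcal/mol; 1.6 kcal/mol or less holds for eight of ten gaps; the order that is called at B3LYP/def2-SVP, in 88 pairs, stands at B3LYP-D3(BJ)/def2-SVP in 72, is turned round in none and is too close to call in 16; this pair is one of those counted. For a further pair of this class, the gap at B3LYP-D3(BJ)/def2-SVP is estimated as the gap at B3LYP/def2-SVP, plus or minus 1.6 kcal/mol in eight cases of ten; a single barrier moves further, though by less than twice as much: 0.9 kcal/mol in the median against 0.5 kcal/mol; these numbers leave aside how near either level comes to the truth. Here the gap moves by 0.7 kcal/mol and so lies within the 1.6 kcal/mol that eight of ten keep; and the order that is called at B3LYP/def2-SVP cannot be called at B3LYP-D3(BJ)/def2-SVP.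

How often such an estimate holds was counted on some computed cases of the class; for further cases it may hold less often.

On the same geometries the more reliable ωB97M-V/def2-TZVP gives barriers of 26.6 kcal/mol for the ethyl member and 27.1 kcal/mol for the tert-butyl member.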